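`CO[C:8]1=[N:7][C@H:5](C2OCCO2)[CH2:4]1`

On the structures as drawn, C8 carries a methoxy group through its oxygen and is joined to N7 by a double bond. C5 carries one hydrogen and a dioxolane ring, attached through the ring carbon that stands between the two oxygens of that ring. C5 is also the stereocentre of the molecule. C4 is a methylene group with two hydrogens, bonded on one side to C5 and on the other to C8. N7 carries no substituent, and its two neighbours are C8 and C5.

The reactant, `COC1=N[C@H](C2OCCO2)C1`, is a four-membered ring of three carbons and one nitrogen, and from it hangs a five-membered ring of three carbons and two oxygens. With its reacting atoms labelled, it is `CO[C:8]1=[N:7][C@H:5](C2OCCO2)[CH2:4]1`. The whole reaction is written `CO[C:8]1=[N:7][C@H:5](C2OCCO2)[CH2:4]1>>CO[C:8](/[N:7]=[CH:5]\C1OCCO1)=[CH2:4]`.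

This is a ring opening in which one bond breaks, none forms as drawn, and the remaining bonds of the ring change their order. C4-C5 breaks, and the ring opens there. C4-C8 rises to a double bond. N7-C5 rises to a double bond. C8-N7 drops to a single bond.

The product, `[CH2:4]=[C:8](/[N:7]=[CH:5]\C1OCCO1)OC`, is an open chain that runs C4, C8, N7, C5, with a double bond at each end and a single bond in the middle. C4 is now a terminal methylene group, still with its two hydrogens. The methoxy group stays on C8, which bears no hydrogen in either structure. The dioxolane ring stays on C5, intact, and C5 keeps its one hydrogen. The stereocentre of the reactant is gone: the product is drawn with a stereogenic double bond, and C8 and the dioxolane ring stand on the same side of it. No hydrogen moves, and the bonds of the methoxy group and of the dioxolane ring stay as they are.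

35 reactions that we have computed ourselves make up a card of this reaction's class: each, as drawn, a four-electron ring opening of a 1-azetine, each with a path that joins its two ends; all of them are computed here along the path that forms the new stereogenic double bond in the (Z) form, start from a 2-methoxy-1-azetine with a group at position 4, a 2-phenyl-1-azetine with a group at position 4, a 4-methyl-1-azetine with a group at position 2 or a 1-azetine with a group at position 3, and have 11 to 15 non-hydrogen atoms in all. At ωB97M-V/def2-TZVP//B3LYP-D3(BJ)/def2-SVP in the gas phase, all energies are electronic; a barrier counts from the minimum at the reactant end of the path. Eight of ten barriers of the card lie between 37.4 kcal/mol and 43.8 kcal/mol; the median is 41.9 kcal/mol. Tried on its own members, each left out in turn, the median of the others misses the calculated barrier by 1.8 kcal/mol on the mean; 69% of these estimates lie within two kcal/mol. The card's estimate for this reaction, made without it, comes to 41.9 kcal/mol. Its calculated barrier is 41.9 kcal/mol. Against the card's middle eight tenths this barrier lies inside the span. The estimate came out exactly right, to the tenth; the card's mean error is 1.8 kcal/mol. At the saddle point, C4-C5: between 2.15 Å and 2.23 Å in eight of ten of the card's reactions, 2.16 Å by the card's estimate, 2.19 Å in the calculation. As judged by how far its bonds have changed, the saddle point is central.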